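`c1csc([C:1]#[N+:2][O-:9])c1.N#C/[CH:8]=[CH:6]/Cl`

A: If one saddle point is taken to other levels of theory, how far does its barrier differ from level to level?

B: Start with the two molecules and what sits on the atoms that react. In the first, a thiophene ring is attached, through the ring carbon next to its sulfur, to C1. C1 is triply bonded to N2, which carries the positive charge, and N2 is joined to O9, which carries the negative one. In the second, C8 and C6 are joined by a double bond; C8 bears the cyano group, C6 bears the chlorine, and each also carries one hydrogen. With labels on the reacting atoms, the step runs `c1csc([C:1]#[N+:2][O-:9])c1.N#C/[CH:8]=[CH:6]/Cl>>N#C[C@H:8]1[C:1](c2cccs2)=[N:2][O:9][C@@H:6]1Cl`.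

As drawn, from left to right, this step is a 1,3-dipolar cycloaddition of a nitrile oxide to an alkene.

Now read the two sides against each other. Two bonds form, C1-C8 and O9-C6. C8-C6 drops to a single bond, and C1-N2 ends as a double bond. The product holds a five-membered ring of C1, N2, O9, C6 and C8, with the cyano group on C8 and the chlorine on C6.

At the saddle point of this step, the reacting atoms form a ring of five atoms. That saddle point and the minima on both sides were optimised at B3LYP-D3(BJ)/def2-SVP, and each other level is a single point on those structures. How high is the barrier at the level of the optimisation? What do the single points give? And how far does each lie from the first value?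

What follows is electronic energy at B3LYP-D3(BJ)/def2-SVP in the gas phase, with each barrier counted from the separated molecules, wherever nothing else is named. For this saddle point, the calculation finds a barrier that comes to 8.4 kcal/mol above the separated molecules, in electronic energy at B3LYP-D3(BJ)/def2-SVP in the gas phase. One single point yields a barrier that comes to 11.4 kcal/mol above the separated molecules, in electronic energy at ωB97M-V/def2-TZVP//B3LYP-D3(BJ)/def2-SVP in the gas phase. The other single point yields a barrier that comes to 14.7 kcal/mol above the separated molecules, in electronic energy at ωB97X-D/def2-TZVP//B3LYP-D3(BJ)/def2-SVP in the gas phase.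

Now the two sides of the step themselves. The optimised minima give a -39.9 kcal/mol reaction energy between the separate, relaxed molecules of the two sides, in electronic energy at B3LYP-D3(BJ)/def2-SVP in the gas phase. The first single point has a -48.4 kcal/mol reaction energy between the separate, relaxed molecules of the two sides, in electronic energy at ωB97M-V/def2-TZVP//B3LYP-D3(BJ)/def2-SVP in the gas phase. The second has a -42.6 kcal/mol reaction energy between the separate, relaxed molecules of the two sides, in electronic energy at ωB97X-D/def2-TZVP//B3LYP-D3(BJ)/def2-SVP in the gas phase.

That brings us back to your question, and the barriers once more, level by level. With B3LYP-D3(BJ)/def2-SVP as the reference, ωB97M-V/def2-TZVP//B3LYP-D3(BJ)/def2-SVP gives a barrier, counted from the separated molecules, that is 3.0 kcal/mol higher, in electronic energy in the gas phase. For the remaining single point, with B3LYP-D3(BJ)/def2-SVP as the reference, ωB97X-D/def2-TZVP//B3LYP-D3(BJ)/def2-SVP gives a barrier, counted from the separated molecules, that is 6.3 kcal/mol higher, in electronic energy in the gas phase.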